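A: The forecaster thought of a ring of five atoms, with a sulfur bearing two oxygens and one carbon-carbon double bond. The step as drawn is `COC(OC)[C@@:1]1(C)[CH:3]=[CH:2][CH2:4][S:5]1(=O)=O>>COC(OC)/[C:1](C)=[CH:3]/[CH:2]=[CH2:4].O=[S:5]=O`. As drawn, from left to right, this step is a cheletropic loss of sulfur dioxide from a 3-sulfolene to a diene.

B: What changes in the bonds?

A: C1-S5 and C4-S5 break. C1-C3 and C2-C4 rise to double bonds, and C3-C2 drops to a single bond.

B: How do the two carbons on sulfur differ?

A: C1 is quaternary and bears a methyl group and a dimethoxymethyl group. C4 is a plain methylene.

B: What did the forecaster make of that difference?

A: The forecaster reasoned that the groups on C1 should weaken C1-S5 in the reactant. It also expected them to stabilise the partly broken bond at C1 better than the bare C4 could. C1-S5 should therefore stretch further than C4-S5 at the transition state.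

B: And the height of the barrier, and the position of the saddle point?

A: The forecaster reasoned that the substituents on C1 should lower the barrier somewhat. It expected the dimethoxymethyl group to give only weak electronic help. The forecaster judged the bond balance to be modestly uphill, so the saddle point should sit toward the middle. The forecaster expected a central transition state.

B: Then to the calculation. What happens to C1-S5?

A: The calculation has a C1-S5 distance of 1.90 Å at the reactant end of the path and a C1-S5 distance of 2.45 Å at the transition state. The forecast of 2.55 Å for C1-S5 is 0.10 Å longer than the calculated value and counts as a hit.

B: And the other carbon-sulfur bond?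

A: The optimised structures show a C4-S5 distance of 1.85 Å at the reactant end of the path and a C4-S5 distance of 2.25 Å at the transition state. The forecast of 2.25 Å for C4-S5 is exactly the calculated value and counts as a hit.

B: How far have the bond orders moved by that point?

A: The bond orders are of Wiberg's kind, in the IAO basis and the charges are IAO charges, at B3LYP-D3(BJ)/def2-SVP. The two breaking bonds stand at C1-S5 with a bond order of 0.27 at the transition state and C4-S5 with a bond order of 0.38. The carbon chain has C1-C3 with a bond order of 1.35, C2-C4 with a bond order of 1.35 and C3-C2 with a bond order of 1.51. C1-S5 has covered 63% of the way to its product bond order, and C4-S5 has covered 49% of the way to its product bond order. The two breaking bonds have made 56% of their change in bond order on average. As for where the saddle point stands along the path, the blind forecast that the transition state would be central holds: the transition state is central. The path has a single stage.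

B: Where does the charge sit along the way?

A: The sulfur carries 1.88 e on S5 at the reactant end of the path and 1.49 e on S5 at the transition state. The substituted carbon has -0.15 e on C1 at the reactant end of the path and -0.01 e on C1 at the transition state. The methylene carbon has -0.44 e on C4 at the reactant end of the path and -0.34 e on C4 at the transition state.

B: Now the energies. What does the whole step cost?

A: Barriers are counted from the reactant at its lowest located minimum; unless something else is named they are given in free energy (low modes after Grimme, 1 atm), in the gas phase, at PBE0-D3(BJ)/def2-SVP//B3LYP-D3(BJ)/def2-SVP. The overall step comes with a 3.8 kcal/mol reaction energy in free energy (low modes after Grimme, 1 atm) between the separate, relaxed molecules of the two sides at PBE0-D3(BJ)/def2-SVP//B3LYP-D3(BJ)/def2-SVP in the gas phase.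

B: Does a continuum medium move the barrier?

A: Going from the gas phase to the SMD (solvation model based on density) continuum model of acetonitrile at B3LYP-D3(BJ)/def2-SVP, in electronic energy, moves the barrier, counted from the reactant at its lowest located minimum, by 0.1 kcal/mol, which counts as about the same. Going from the gas phase to the SMD (solvation model based on density) continuum model of toluene at B3LYP-D3(BJ)/def2-SVP, in electronic energy, moves the barrier, counted from the reactant at its lowest located minimum, by 0.0 kcal/mol, which counts as about the same.

B: And how high is the barrier itself?

A: In the calculation, the barrier in free energy (low modes after Grimme, 1 atm) above the reactant at its lowest located minimum in the gas phase, always with the saddle point and the minima on both sides as optimised at B3LYP-D3(BJ)/def2-SVP, comes to 19.5 kcal/mol at B3LYP-D3(BJ)/def2-SVP, 33.5 kcal/mol at ωB97M-V/def2-TZVP, 28.7 kcal/mol at ωB97X-D/6-311+G(d,p), 32.7 kcal/mol at ωB97X-D/def2-TZVP and 27.0 kcal/mol at PBE0-D3(BJ)/def2-SVP. The blind forecast of 28.0 kcal/mol for the barrier in free energy (low modes after Grimme, 1 atm) above the reactant at its lowest located minimum at PBE0-D3(BJ)/def2-SVP//B3LYP-D3(BJ)/def2-SVP in the gas phase lies 1.0 kcal/mol over the calculated value and counts as a hit.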